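Look at the two molecules with me, the way the forecaster did. On seeing the structures, the forecaster pictured a hydrogen handed from one carbon to another while two carbons join, all inside a small ring. Let us fix the names before going on: partner A is `O=[CH:7]O`, which bears H7 and C7, and partner B is `[CH2:6]=[C:1](N)O`, which bears C1 and C6. The whole change reads `N[C:1](O)=[CH2:6].O=[CH:7]O>>N[CH:1](O)[CH2:6][C:7](=O)O`. What has to happen? C6-C7 forms, C1-H7 forms, C7-H7 breaks, and C1-C6 drops to a single bond. The four reacting atoms C1, C6, C7 and H7 close a ring of four atoms at the transition state.

How high did the forecaster think the climb would be? The forecaster reasoned that a ring of only four atoms with a bridging hydrogen should be costly to reach. It reasoned that the amino and hydroxyl groups on C1 would push electrons toward C6, and that C1 could carry positive character. The forecaster pictured C6 attacking C7 while H7 would travel with hydride-like character. This polar help was expected to take something off the cost, but the forecaster held that the geometric penalty would remain.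

Where along the way should the saddle point sit? The forecaster thought the reaction would release some energy, so it expected a transition state roughly midway. The new carbon-carbon bond was expected to be only partly made there. The breaking bond to hydrogen was expected to be stretched but still holding.

Now to the calculation, and you start with the geometry. The saddle point shows 1.81 Å for C1-H7 and 1.54 Å for C6-C7 and 1.37 Å for C7-H7 at the transition state. For reference, the calculation gives C6-C7 measuring 1.51 Å at the product end of the path, and C7-H7 measuring 1.11 Å at the reactant end of the path.

How far has each bond come? One convention is needed here: by bond order is meant the Wiberg bond order in the IAO basis, by charge the IAO charge. The calculation finds that C6-C7 stands at 92% of its change in bond order at the transition state, while C7-H7 stands at 38% of its change in bond order. For the remaining bond, C1-H7 stands at 23% of its change in bond order. On the sequence, along the path C7-H7 lags behind C6-C7, and along the path C1-H7 lags behind C6-C7. As for the overall form, the path runs in two stages through a single transition state, with no minimum between them.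

Which way does the charge flow? The calculation finds that partner B has given up 0.50 e of charge at the transition state. The travelling hydrogen is described by H7 with a charge of 0.12 e at the reactant end of the path and H7 with a charge of -0.10 e at the transition state.

What moves in the imaginary mode? The calculation gives a single imaginary frequency of 984i cm-1. Within that motion, of the stretching of the three forming and breaking bonds in the imaginary mode, C7-H7 makes up 57%, and of the stretching of the three forming and breaking bonds in the imaginary mode, C6-C7 makes up 0%.

Now the energy, and a word on how it is counted: barriers are counted from the separated molecules; unless something else is named they are given in electronic energy, in the gas phase, at B3LYP-D3(BJ)/def2-SVP. The calculation gives a barrier of 40.6 kcal/mol in electronic energy above the separated molecules at B3LYP-D3(BJ)/def2-SVP in the gas phase.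

Take the verdicts one at a time. On the height: the blind forecast of 47.0 kcal/mol for the barrier in electronic energy above the separated molecules at B3LYP-D3(BJ)/def2-SVP in the gas phase came out 6.4 kcal/mol too high. On the carbon-carbon distance: the blind forecast of 2.10 Å for C6-C7 at the transition state came out 0.56 Å too long. On the bond to hydrogen that breaks: the forecast of 1.35 Å for C7-H7 came out 0.02 Å too short, which counts as a hit. On the place of the saddle point along the way: the blind forecast that the transition state would be central holds: this is a central transition state.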